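At the bench I start with what sits on the reacting atoms. In `CO[B:2]([CH2:9]/[CH:8]=[CH:3]/Cl)OC` boron carries two methoxy groups and the methylene carbon C9; C9 is joined to C8, and C8 is double-bonded to C3, which bears the chlorine. The partner, `[O:6]=[CH:5]CC(F)F`, has its carbonyl carbon C5 bonded to O6 and to a difluoroethyl group. Put the two together and the reaction reads `CO[B:2](OC)[CH2:9]/[CH:8]=[CH:3]/Cl.FC(F)C[CH:5]=[O:6]>>CO[B:2](OC)[O:6][C@@H:5](CC(F)F)[C@@H:3](Cl)[CH:8]=[CH2:9]`.

C3-C5 forms, B2-O6 forms and C9-B2 breaks. C8-C9 rises to a double bond, C3-C8 drops to a single bond and O6-C5 drops to a single bond. In the product, C3 carries the chlorine, C5 and C8, while C5 carries the difluoroethyl group and O6, and O6 sits on boron. Both C3 and C5 are stereocentres in that product. The reacting atoms form a ring of six atoms at the transition state.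

All four paths make and break these same bonds. They differ in the shape of that ring and in the relative configuration at C3 and C5. Path 1 runs through a chair to `C=C[C@H](Cl)[C@H](CC(F)F)OB(OC)OC`, path 2 through a chair to `C=C[C@H](Cl)[C@@H](CC(F)F)OB(OC)OC`, path 4 through a boat to `C=C[C@@H](Cl)[C@H](CC(F)F)OB(OC)OC` and path 3 through a boat to `C=C[C@@H](Cl)[C@@H](CC(F)F)OB(OC)OC`. The products drawn for path 1 and path 3 are mirror images, as are those for path 2 and path 4, but the reactants are achiral, so each path gives both enantiomers.

The forecaster mistakenly reasoned that path 1 would hold the difluoroethyl group pseudo-equatorial and clear of the methoxy groups and the chlorine, though a chair from the E alkene to that path's product must hold the group pseudo-axial. It expected that this chair would have the lowest barrier of the four. The forecaster mistakenly expected that in path 2 the same group, which is in fact pseudo-equatorial in that chair, would stand pseudo-axial over the ring and would lean into a methoxy group on boron. It judged that this penalty would be moderate. The forecaster argued that the boats should suffer eclipsing along the forming bonds. It expected that path 4 would come above path 2. The forecaster mistakenly reasoned that path 3 would add the inward position of the aldehyde substituent to the eclipsing of the boat, though the boat to that product has the substituent outward, and it expected that this path would have the highest barrier.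

The level is ωB97M-V/def2-TZVP//B3LYP-D3(BJ)/def2-SVP in the gas phase and the energies are given in electronic energy, unless something else is named; a barrier is counted from the separated molecules. The blind forecast that the barriers would rise in the order path 1, path 2, path 4 and path 3 does not hold: in rising order of the barrier in electronic energy above the separated molecules at ωB97M-V/def2-TZVP//B3LYP-D3(BJ)/def2-SVP in the gas phase: path 2, 4.9 kcal/mol; path 1, 7.2 kcal/mol; path 3, 11.5 kcal/mol; path 4, 13.6 kcal/mol.

How far has each bond come at the transition states? By bond order is meant the Wiberg bond order in the IAO basis, at B3LYP-D3(BJ)/def2-SVP. The chair on path 1 comes with C3-C5 at 2.29 Å and B2-O6 at 1.59 Å and C9-B2 at 1.74 Å at the transition state of path 1. Of these bonds, B2-O6 is further along than C3-C5 at the transition state of path 1, and the transition state of path 1 is early. The chair on path 2 comes with C3-C5 at 2.29 Å and B2-O6 at 1.59 Å and C9-B2 at 1.73 Å at the transition state of path 2. For this chair, at the transition state of path 2, C9-B2 is less advanced than B2-O6, and the transition state of path 2 is early. The boat on path 4 has C3-C5 at 2.28 Å and B2-O6 at 1.57 Å and C9-B2 at 1.80 Å at the transition state of path 4; at the transition state of path 4, C9-B2 and C3-C5 are about equally far along, and the transition state of path 4 is central. The boat on path 3 has C3-C5 at 2.31 Å and B2-O6 at 1.50 Å and C9-B2 at 1.84 Å at the transition state of path 3, and the transition state of path 3 is central.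

Set the chairs side by side and path 2 is favoured over path 1, of the paths computed. In figures, the barrier in electronic energy above the separated molecules at ωB97M-V/def2-TZVP//B3LYP-D3(BJ)/def2-SVP in the gas phase of path 1 lies 2.3 kcal/mol above that of path 2. The four barriers show a range of 8.7 kcal/mol between the lowest and the highest value of the barrier in electronic energy above the separated molecules at ωB97M-V/def2-TZVP//B3LYP-D3(BJ)/def2-SVP in the gas phase in the series. The products offer a comparison of their own: in rising order of the reaction energy in electronic energy between the separate, relaxed molecules of the two sides at ωB97M-V/def2-TZVP//B3LYP-D3(BJ)/def2-SVP in the gas phase: path 1, -46.3 kcal/mol, and path 3, -46.3 kcal/mol, and path 2, -46.2 kcal/mol, and path 4, -46.2 kcal/mol, about the same.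

What separates the four transition states in geometry? For the new bond to oxygen, in rising order of the length of B2-O6 at the transition state: path 3, 1.50 Å; path 4, 1.57 Å, and path 1, 1.59 Å, and path 2, 1.59 Å, about the same. As for progress, in rising order of the mean share of their change in bond order that the forming and breaking bonds have made at the transition state: path 2, 38%, and path 1, 39%, and path 4, 41%, about the same; path 3, 47%. On the bond that breaks, in rising order of the length of C9-B2 at the transition state: path 2, 1.73 Å, and path 1, 1.74 Å, about the same; path 4, 1.80 Å; path 3, 1.84 Å.

Does the C9-B2 distance go along with the barrier here?

Among the four paths, in four of the five pairs that differ in both, the lower barrier in electronic energy above the separated molecules at ωB97M-V/def2-TZVP//B3LYP-D3(BJ)/def2-SVP in the gas phase goes with the shorter C9-B2 distance at the transition state, in the other one with the longer; in one further pair the barrier differs though that distance does not.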